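The reaction as drawn, with an isopropoxy group next to the reacting hydrogen and a chlorine on the neighbouring carbon, is `CC(C)O[CH2:2][C:3][Cl:8]>>CC(C)O/[CH:2]=[CH:3]/[Cl:8]`. As drawn, from left to right, this step is a 1,2-shift of hydrogen in a singlet carbene.

The reactant is a small open chain with no ring anywhere in it. At one end stands the isopropyl group, a carbon bearing two methyl groups, joined through an ether oxygen to C2. C2 is a saturated carbon with four neighbours: that oxygen, C3, the named hydrogen H2 and one further hydrogen that carries no label. C3 is the carbene carbon. It is neutral as drawn and has two neighbours, C2 and Cl8, with no hydrogen of its own. The chlorine is the one substituent on the carbene carbon, and the oxygen stands one atom along, on the carbon that gives up the hydrogen. The isopropyl group stays as drawn on both sides of the arrow.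

Reactant and product are isomers: one molecule goes in and one comes out. Two bonds to hydrogen take part in the change. H2-C2 breaks and H2-C3 forms. C2-C3 rises to a double bond. Cl8 stays on C3 and the oxygen stays on C2, each through a bond drawn single on both sides. What is new in the product is the double bond between C2 and C3, with one hydrogen on each of these carbons; the isopropoxy oxygen on C2 and Cl8 on C3 are drawn trans across it.

Electronic energies in the gas phase, barriers from the reactant at its lowest located minimum; both levels on geometries from B3LYP-D3(BJ)/def2-SVP. The barrier of this step: 4.9 kcal/mol at B3LYP/def2-SVP; 5.7 kcal/mol at B3LYP-D3(BJ)/def2-SVP; the move, +0.8 kcal/mol. The 117 steps of its class computed alike show +0.3 kcal/mol in the median for that change, eight of ten between 0.0 kcal/mol and +1.3 kcal/mol: this step lies inside that span. The class's median move, +0.3 kcal/mol, is small: what counts on a next step of this class computed alike is the allowance: the barrier at B3LYP/def2-SVP with the median added came within 1.0 kcal/mol of the barrier at B3LYP-D3(BJ)/def2-SVP in eight of ten or more of these steps. On this step itself 4.9 kcal/mol with the median added gives 5.2 kcal/mol, 0.5 kcal/mol from the 5.7 kcal/mol at B3LYP-D3(BJ)/def2-SVP: within that allowance; without the median added the miss is 0.8 kcal/mol; this step is one of the 117 steps counted.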